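`CC(=O)N(C)[C:8]1=[C:7](C)[O:10][C:9](=[O:5])[C:2]1=[O:3]`

Let us start with the ring as drawn, a ring of five atoms: C2, C8, C7, O10 and C9. C9 carries the carbonyl oxygen O5 and is bonded to the ring oxygen O10 and to C2. C2 carries its own carbonyl oxygen, O3. Next to C2 stands C8, double-bonded to C7. C7 bears a methyl group, and C8 bears a nitrogen with a methyl group and an acetyl group on it.

Here is the step we want on the board: `CC(=O)N(C)[C:8]1=[C:7](C)[O:10][C:9](=[O:5])[C:2]1=[O:3]>>CC(=O)N(C)[C:8]([C:7](C)=[O:10])=[C:2]=[O:3].[C-:9]#[O+:5]`.

As drawn, from left to right, this step is a loss of carbon monoxide from a furan-2,3-dione to an alpha-oxoketene.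

Two bonds break, O10-C9 and C9-C2, and C9 departs with O5. In the remaining fragment, O10-C7 rises to a double bond, C2-C8 rises to a double bond, and C8-C7 drops to a single bond, while in the departing fragment C9-O5 rises to a triple bond. All of this passes over one saddle point. How high is it? And when we say "the barrier", which kind of energy do we mean, and counted from where?

What follows is electronic energy at ωB97M-V/def2-TZVP on geometries from B3LYP-D3(BJ)/def2-SVP in the gas phase wherever nothing else is named, with each barrier counted from the reactant at its lowest located minimum. For this saddle point we write down a barrier in electronic energy above the reactant at its lowest located minimum at ωB97M-V/def2-TZVP//B3LYP-D3(BJ)/def2-SVP in the gas phase that comes to 29.4 kcal/mol.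

Now we walk through the kinds of energy, one at a time. Zero-point energy is the vibrational energy that a molecule keeps even in its lowest quantum state. With that term included, we have a barrier in electronic energy with zero-point energy above the reactant at its lowest located minimum at ωB97M-V/def2-TZVP//B3LYP-D3(BJ)/def2-SVP in the gas phase that comes to 26.5 kcal/mol. Next comes a barrier in enthalpy above the reactant at its lowest located minimum at ωB97M-V/def2-TZVP//B3LYP-D3(BJ)/def2-SVP in the gas phase that comes to 27.2 kcal/mol. Free energy enters with a barrier in free energy (harmonic, 1 atm) above the reactant at its lowest located minimum at ωB97M-V/def2-TZVP//B3LYP-D3(BJ)/def2-SVP in the gas phase that comes to 25.4 kcal/mol. Put as a shift, going from electronic energy to free energy (harmonic, 1 atm) at B3LYP-D3(BJ)/def2-SVP in the gas phase lowers the barrier, counted from the reactant at its lowest located minimum, by 4.0 kcal/mol. For the low modes we write a barrier in free energy (low modes after Grimme, 1 atm) above the reactant at its lowest located minimum at ωB97M-V/def2-TZVP//B3LYP-D3(BJ)/def2-SVP in the gas phase that comes to 25.7 kcal/mol. With the standard state moved, we have a barrier in free energy (harmonic, 1 M) above the reactant at its lowest located minimum at ωB97M-V/def2-TZVP//B3LYP-D3(BJ)/def2-SVP in the gas phase that comes to 25.4 kcal/mol. The last entry of this walk is a barrier in free energy (low modes after Grimme, 1 M) above the reactant at its lowest located minimum at ωB97M-V/def2-TZVP//B3LYP-D3(BJ)/def2-SVP in the gas phase that comes to 25.7 kcal/mol.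

Where does the count begin? The step has one reactant molecule, and each of these numbers starts from its lowest minimum. The minimum at the reactant end of the path is a starting point of its own, and from there we write a barrier in electronic energy above the minimum at the reactant end of the path at ωB97M-V/def2-TZVP//B3LYP-D3(BJ)/def2-SVP in the gas phase that comes to 29.3 kcal/mol.

Now to where the step leads. The step comes with a reaction energy of 15.5 kcal/mol in electronic energy between the minima at the two ends of the path at ωB97M-V/def2-TZVP//B3LYP-D3(BJ)/def2-SVP in the gas phase. It also comes with a reaction energy of 21.4 kcal/mol in electronic energy between the minima at the two ends of the path at B3LYP-D3(BJ)/def2-SVP in the gas phase.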